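What happens to the bonds of this propargylic sulfenate, and how much does its barrier depend on the kind of calculation behind it?

Here is the reaction as drawn, with its reacting atoms labelled: `CN(C)c1ccc(C[S:3][O:2][CH2:4][C:9]#[CH:5])cc1>>CN(C)c1ccc(C[S@:3]([CH:5]=[C:9]=[CH2:4])=[O:2])cc1`.

The step drawn here, read from left to right, is a [2,3]-sigmatropic rearrangement of a propargylic sulfenate to an allenyl sulfoxide.

Let us read the reactant outward from the sulfur. S3 has two neighbours, O2 and a benzylic methylene carbon. That methylene carbon is joined to a benzene ring, which carries a dimethylamino group in the para position. O2 carries C4, a second methylene carbon. C4 is joined to C9, and C9 is the inner carbon of a triple bond. The outer carbon of that triple bond, C5, bears one hydrogen.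

Now for the bonds that change. One bond forms and one breaks: C5-S3 is the new bond, and C4-O2 breaks. S3, O2, C4, C9 and C5 are the reacting atoms, and at the saddle point they form a ring of five atoms.

In the product, C9-C4 rises to a double bond, C5-C9 drops to a double bond, and O2-S3 rises to a double bond. C9 now bears two double bonds as the centre of an allene, C4 is its methylene end, and C5 bears one hydrogen and the sulfur. S3 now bears C5, the oxygen and the benzylic carbon, and it is drawn as a stereocentre of one defined configuration.

Geometries from B3LYP-D3(BJ)/def2-SVP; on them electronic energies in the gas phase, barriers from the reactant at its lowest located minimum.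

Between M06-2X/def2-TZVP and ωB97M-V/def2-TZVP this step's barrier moves by -2.1 kcal/mol: from 23.3 kcal/mol to 21.2 kcal/mol.

That move has a median of -1.8 kcal/mol in its class (72 steps computed alike) and runs from -2.5 kcal/mol to -1.5 kcal/mol in eight of ten: this step lies inside that span.

Add the class's median to a barrier at M06-2X/def2-TZVP: in eight of ten or more of these steps the sum lay within 0.7 kcal/mol of the barrier at ωB97M-V/def2-TZVP; on a next step of the class allow for as much.

Left as it stands, this step's 23.3 kcal/mol at M06-2X/def2-TZVP lies 2.1 kcal/mol from its barrier at ωB97M-V/def2-TZVP; the class's median added gives a sum of 21.5 kcal/mol, 0.3 kcal/mol away: within the allowance.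

The 72 steps counted include this step.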